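Which bonds have to be made and broken in this step, and what does each molecule bring to it: `C=C[C:4]([CH:9]=[CH2:3])=[O:7].C[C:6]1=[CH:5]C1>>C=C[C:4]1=[CH:9][CH2:3][C@H:5]2C[C@@:6]2(C)[O:7]1`?

The step drawn here, read from left to right, is a hetero-Diels-Alder reaction of a heterodiene with an alkene.

Two bonds have to be made, C3-C5 and O7-C6, and no bond has to be broken outright. C4-O7, C3-C9 and C5-C6 each drop to a single bond, and C9-C4 rises to a double bond. The heterodiene is the ketone `C=C[C:4](=[O:7])[CH:9]=[CH2:3]`: its chain of O7, C4, C9 and C3 has the carbonyl oxygen O7 at one end and the methylene carbon C3 at the other, and C4 also bears a second vinyl group. The alkene is the cyclopropene `C[C:6]1=[CH:5]C1`, with its double bond between C5 and C6. C6 bears a methyl group, C5 bears a hydrogen, and a ring methylene group links the two. New in the product `C=C[C:4]1=[CH:9][CH2:3][C@H:5]2C[C@@:6]2(C)[O:7]1` is a six-membered ring of O7, C4, C9, C3, C5 and C6, fused to the three-membered ring along C5-C6. C6 now bears O7 beside its methyl group, and C5 bears C3 beside its hydrogen. At the saddle point the reacting atoms form a ring of six atoms, in an endo shape.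

Measured from the separated molecules, the two barriers share one level, B3LYP-D3(BJ)/def2-SVP in the gas phase, which also gave geometries and harmonic frequencies; in this class two molecules meet at the saddle point. The zero-point energy is the vibrational energy left at absolute zero; the saddle point's share less the starting point's is added to the electronic barrier. The electronic barrier of this step, 3.4 kcal/mol, becomes 4.8 kcal/mol with zero-point energy: the correction amounts to +1.4 kcal/mol. 153 of this class's steps give a median correction of +1.7 kcal/mol; their middle four fifths span +1.4 kcal/mol to +2.0 kcal/mol; the step told here lies at the lower end of that range. A margin of 0.3 kcal/mol around the electronic barrier plus 1.7 kcal/mol took in at least four in five of these steps: keep it for a further step. Checked on this step itself: 5.1 kcal/mol from the rule, 4.8 kcal/mol from the calculation, a distance of 0.3 kcal/mol, inside the margin.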